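Let us draw the dimethoxyboryl case on the board: `C=CC[N+:4](=[CH2:8])[O-:1].COB(OC)[C:9]#[CH:6]>>C=CC[N:4]1[CH2:8][CH:6]=[C:9](B(OC)OC)[O:1]1`. Reading from the left, we see the nitrone `C=CC[N+:4](=[CH2:8])[O-:1]`, with an allyl group on N4, O1 on that same nitrogen and an unsubstituted methylene end at C8. Across from it stands the alkyne `[CH:6]#[C:9]B(OC)OC`, with hydrogen on C6 and the dimethoxyboryl group on C9. For the second reaction we swap that one group and write `[CH:6]#[C:9]c1ccc(F)cc1`, with a 4-fluorophenyl group on C9. In the same step C8-C6 forms and O1-C9 forms. The product `C=CC[N:4]1[CH2:8][CH:6]=[C:9](B(OC)OC)[O:1]1` carries a ring of five atoms, with the dimethoxyboryl group still on C9. The change we made sits right on an atom that receives a new bond.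

The forecaster reasoned, mistakenly, that the 4-fluorophenyl alkyne would give up conjugation with its ring as C9 turned toward tetrahedral character; in fact C9 goes from linear to trigonal, and that ring stays conjugated with the resulting C6-C9 double bond. The forecaster expected the empty orbital on boron to pull electron density from the triple bond and make a better partner for the nitrone. The forecaster thought the two methoxy groups would soften that acceptor strength and limit the gap between the two barriers. The forecaster concluded that the dimethoxyboryl member should have the lower barrier and put a figure on the gap.

Unless the sentence names something else, read every energy as electronic energy at ωB97M-V/def2-TZVP on geometries from B3LYP-D3(BJ)/def2-SVP in the gas phase and every barrier as measured from the separated molecules. The blind forecast that the dimethoxyboryl member would have the lower barrier holds: the barrier in electronic energy above the separated molecules at ωB97M-V/def2-TZVP//B3LYP-D3(BJ)/def2-SVP in the gas phase for the dimethoxyboryl member, 8.1 kcal/mol, is lower than that for the 4-fluorophenyl member, 12.6 kcal/mol. On the size of the gap, the blind forecast of 2.0 kcal/mol for the gap by which the dimethoxyboryl member would lie below the other, both barriers taken in electronic energy above the separated molecules at ωB97M-V/def2-TZVP//B3LYP-D3(BJ)/def2-SVP in the gas phase, came out 2.5 kcal/mol too small. Set down member against member, the barrier in electronic energy above the separated molecules at ωB97M-V/def2-TZVP//B3LYP-D3(BJ)/def2-SVP in the gas phase of the 4-fluorophenyl member lies 4.5 kcal/mol above that of the dimethoxyboryl member.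

Now we look at each transition state. The group stands on C9. Our next question is the distance from O1 to that carbon. O1-C9 at the transition state of the dimethoxyboryl member, 2.40 Å, is longer than that bond at the transition state of the 4-fluorophenyl member, 2.24 Å. At the other new bond, C8-C6 at the transition state of the dimethoxyboryl member, 2.00 Å, is shorter than that bond at the transition state of the 4-fluorophenyl member, 2.15 Å. The bond orders are of Wiberg's kind, in the IAO basis and the charges are IAO charges, at B3LYP-D3(BJ)/def2-SVP. At the transition state of the dimethoxyboryl member, O1-C9 is less advanced than C8-C6. And where do these structures stand on the path? The transition state is early in both members.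

What charge sits on the two alkyne carbons? The charge on C9 at the transition state of the dimethoxyboryl member, -0.11 e, is more negative than that at the transition state of the 4-fluorophenyl member, 0.02 e, and the charge on C6 at the transition state of the 4-fluorophenyl member, -0.26 e, is more negative than that at the transition state of the dimethoxyboryl member, -0.21 e. Over on the nitrone side, the two members are about the same in the charge on C8 and the charge on O1, all at the transition state.

Where does the step end? The reaction energy in electronic energy between the separate, relaxed molecules of the two sides at ωB97M-V/def2-TZVP//B3LYP-D3(BJ)/def2-SVP in the gas phase for the 4-fluorophenyl member, -52.4 kcal/mol, is lower than that for the dimethoxyboryl member, -46.2 kcal/mol. Going back to the level of the geometries, the barrier in electronic energy above the separated molecules at B3LYP-D3(BJ)/def2-SVP in the gas phase for the 4-fluorophenyl member, 7.1 kcal/mol, is higher than that for the dimethoxyboryl member, 0.7 kcal/mol.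

And the O1-C9 distance at the transition state, does it go along with the barrier?

In this pair the lower barrier in electronic energy above the separated molecules at ωB97M-V/def2-TZVP//B3LYP-D3(BJ)/def2-SVP in the gas phase goes with the longer O1-C9 distance at the transition state.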